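The first thought on seeing `c1ccc(C[C:5]#[C:4][CH2:8][S:1][CH:7]=[CH2:3])cc1>>c1ccc(C[C:5]([CH2:3][CH:7]=[S:1])=[C:4]=[CH2:8])cc1` is of a chain of six atoms. I count it off. C3 is double-bonded to C7. C7 is joined to S1. S1 is joined to C8, the methylene carbon. C8 is joined to C4. C4 is triple-bonded to C5, and C5 bears the benzyl group. That makes six atoms in a row, with C3 and C5 at the two ends.

Now I read the changes off the drawing. C3-C5 forms and joins those ends. S1-C8 breaks. The reacting atoms therefore make a ring of six atoms at the transition state. C7-S1 rises to a double bond. C3-C7 drops to a single bond. C8-C4 rises to a double bond. C4-C5 drops to a double bond. The product has an allene over C8, C4 and C5, and a carbon-sulfur double bond at C7.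

As drawn, from left to right, this step is a propargyl Claisen-type [3,3]-sigmatropic rearrangement to an allene.

Next I take up the forecast, one point at a time. The forecaster reasoned that sulfur would make the breaking bond long and soft. It reasoned that the chain would then have no need to stretch far to reach the transition state. The forecaster argued that the alkyne would make the forming bond more demanding, since C5 would have to bend and lose its linearity. That bending should raise the barrier a little against an all-alkene analogue. The forecaster judged that a carbon-sulfur double bond would be weaker than a carbonyl, and it reasoned that the pull toward product would stay modest. The transition state should then lie near the middle of the path. From these points the forecaster inferred one figure for the barrier and one length for each of the two bonds. C3-C5 should be long but clearly committed. S1-C8 should be stretched from its normal length.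

That is the forecast. I turn to the calculation and begin with the height. Here the level is ωB97M-V/def2-TZVP//B3LYP-D3(BJ)/def2-SVP in the gas phase, energies are told in enthalpy and a barrier is measured from the minimum at the reactant end of the path, save where something else is named.

The step has a barrier of 25.9 kcal/mol above the minimum at the reactant end of the path, in enthalpy at ωB97M-V/def2-TZVP//B3LYP-D3(BJ)/def2-SVP in the gas phase. The blind forecast of 28.0 kcal/mol for the barrier in enthalpy above the minimum at the reactant end of the path at ωB97M-V/def2-TZVP//B3LYP-D3(BJ)/def2-SVP in the gas phase came out 2.1 kcal/mol too high.

I also want the balance between the two ends. The step comes with a reaction energy that comes to -3.8 kcal/mol between the minima at the two ends of the path, in enthalpy at ωB97M-V/def2-TZVP//B3LYP-D3(BJ)/def2-SVP in the gas phase.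

I move to the geometry and take the bond that breaks. The reactant has an S1-C8 distance of 1.85 Å at the reactant end of the path. The optimised saddle point has an S1-C8 distance of 2.30 Å at the transition state. The forecast of 2.40 Å for S1-C8 came out 0.10 Å too long, which counts as a hit.

Now the new bond. The product has a C3-C5 distance of 1.53 Å at the product end of the path. The saddle point has a C3-C5 distance of 2.09 Å at the transition state. The forecast of 2.25 Å for C3-C5 came out 0.16 Å too long.

Lengths are settled, and I go on to the electrons. The bond orders are of Wiberg's kind, in the IAO basis and the charges are IAO charges, at B3LYP-D3(BJ)/def2-SVP. I check sulfur on its own. S1 has a charge of 0.16 e on S1 at the reactant end of the path and a charge of -0.02 e on S1 at the transition state. C8 is the atom that sulfur leaves. It has a charge of -0.32 e on C8 at the reactant end of the path and a charge of -0.28 e on C8 at the transition state.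

I go through the bonds of the ring. The two bonds named in the drawing show a C3-C5 bond order of 0.39 and an S1-C8 bond order of 0.48. The chain itself shows a C7-S1 bond order of 1.40, a C8-C4 bond order of 1.46 and a C3-C7 bond order of 1.50. The alkyne carbons show a C4-C5 bond order of 2.31.

How does the path run? Along the path the bonds change in one stage.

One question remains: where on the path does the saddle point stand? C3-C5 has covered 41% of the way to its product bond order at the transition state. S1-C8 has covered 50% of the way to its product bond order. On average the two forming and breaking bonds stand at 46% of their change in bond order. The blind forecast that the transition state would be central holds: this is a central transition state.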